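Question: for the fragmentation `CN(C)[NH:2]/[N:8]=[CH:4]\[CH2:5]C>>C[CH3:5].CN(C)[N:2]=[N+:8]=[CH-:4]`, how high is the barrier at each of the levels applied to the optimised saddle point and its neighbouring minima?

Answer. The reactant `CN(C)[NH:2]/[N:8]=[CH:4]\[CH2:5]C` carries a dimethylamino group on N2, and N2 also bears the hydrogen H2. N2 is bonded to N8, and N8 is doubly bonded to C4. C4 holds one hydrogen and the methylene carbon C5, which in turn carries a methyl group. C5 and its methyl group make up an ethyl group on C4.

The products are `C[CH3:5]` and `CN(C)[N:2]=[N+:8]=[CH-:4]`. To reach them, the ethyl group has to leave C4 and take up H2 from N2. In the list of bonds, C5-C4 breaks, N2-H2 breaks, and C5-H2 forms. The bond N2-N8, drawn single in the reactant, rises to a double bond in the second product, where N8 bears a formal positive charge and C4 a formal negative one. One molecule gives two in the same step.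

The saddle point and the minima on both sides of it were optimised at B3LYP-D3(BJ)/def2-SVP in the gas phase; the other levels are single points on those structures. What remains open is how high the barrier is, and by how much the number differs between these levels.

A convention for the energies comes in here: unless something else is named, an energy here is an electronic energy at B3LYP-D3(BJ)/def2-SVP in the gas phase, and a barrier is counted from the minimum at the reactant end of the path.

For the climb to the saddle point, keeping the structures of the saddle point and of the minima on both sides as B3LYP-D3(BJ)/def2-SVP gave them, the barrier in electronic energy above the minimum at the reactant end of the path in the gas phase is 82.0 kcal/mol at B3LYP-D3(BJ)/def2-SVP, 89.8 kcal/mol at M06-2X/def2-TZVP and 89.3 kcal/mol at ωB97M-V/def2-TZVP.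

The reaction energies are taken in the same order of levels. The geometry's own level gives a 40.7 kcal/mol reaction energy in electronic energy between the minima at the two ends of the path at B3LYP-D3(BJ)/def2-SVP in the gas phase. Next comes a 45.2 kcal/mol reaction energy in electronic energy between the minima at the two ends of the path at M06-2X/def2-TZVP//B3LYP-D3(BJ)/def2-SVP in the gas phase. The third value is a 46.1 kcal/mol reaction energy in electronic energy between the minima at the two ends of the path at ωB97M-V/def2-TZVP//B3LYP-D3(BJ)/def2-SVP in the gas phase.

Now the shifts of the barrier against the geometry's own level. Going from B3LYP-D3(BJ)/def2-SVP to M06-2X/def2-TZVP//B3LYP-D3(BJ)/def2-SVP, in electronic energy in the gas phase, raises the barrier, counted from the minimum at the reactant end of the path, by 7.8 kcal/mol. Going from B3LYP-D3(BJ)/def2-SVP to ωB97M-V/def2-TZVP//B3LYP-D3(BJ)/def2-SVP, in electronic energy in the gas phase, raises the barrier, counted from the minimum at the reactant end of the path, by 7.3 kcal/mol.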